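Notes on one saddle point that carries several barriers. Start from the drawing: `CC(=O)/[CH:2]=[N+:4](/C)[O-:7].N#C/[CH:1]=[CH:5]/C#N>>CC(=O)[C@@H:2]1[N:4](C)[O:7][C@@H:5](C#N)[C@@H:1]1C#N`. On the left, C2 carries an acetyl group and is double-bonded to N4. N4 carries a methyl group and the formal positive charge, and O7, bonded to N4, carries the formal negative charge. On the right, C1 and C5 are joined by a double bond, and each of the two carbons carries a cyano group. In the product, C2, N4, O7, C5 and C1 make up a five-membered ring.

The step drawn here, read from left to right, is a 1,3-dipolar cycloaddition of a nitrone to an alkene.

Two bonds form, C2-C1 and O7-C5. C2-N4 drops to a single bond. C1-C5 drops to a single bond. In the transition state here the acetyl carbonyl group is s-trans to the C2-N4 double bond, and the reacting atoms form a ring of five atoms.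

How high is the barrier of this step? Counted from what? And how far does the number move with the level of theory and the medium?

Convention first: here the level is ωB97M-V/def2-TZVP//B3LYP-D3(BJ)/def2-SVP in the gas phase, energies are told in electronic energy and a barrier is measured from the separated molecules, save where something else is named. On that footing the step has a 10.6 kcal/mol barrier in electronic energy above the separated molecules at ωB97M-V/def2-TZVP//B3LYP-D3(BJ)/def2-SVP in the gas phase.

The two molecules also form a complex, and that minimum at the reactant end of the path is a second starting point. Counted from it, the same saddle point carries an 18.2 kcal/mol barrier in electronic energy above the complex of the two partners at ωB97M-V/def2-TZVP//B3LYP-D3(BJ)/def2-SVP in the gas phase.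

The gap between the two zeros can also be read at the level of the geometries. Counted from the complex of the two partners the barrier in electronic energy at B3LYP-D3(BJ)/def2-SVP in the gas phase is 9.1 kcal/mol higher than counted from the separated molecules. Keep basis-set superposition in mind: with a double-zeta basis, partners that sit close use each other's basis functions, so the complex and the saddle point both come out a few kcal/mol too low relative to the separated molecules.

Now the level of theory, with the structures left as they are. On the geometries optimised at B3LYP-D3(BJ)/def2-SVP, the saddle point's and those of the minima on both sides, the barrier in electronic energy above the separated molecules in the gas phase comes to 7.4 kcal/mol at B3LYP-D3(BJ)/def2-SVP, 12.7 kcal/mol at B3LYP-D3(BJ)/def2-TZVP, 5.4 kcal/mol at PBE0-D3(BJ)/def2-SVP, 8.4 kcal/mol at ωB97X-D/def2-SVP and 10.6 kcal/mol at ωB97M-V/def2-TZVP.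

The level of the geometries is the reference for the next two comparisons. Set against B3LYP-D3(BJ)/def2-SVP, B3LYP-D3(BJ)/def2-TZVP//B3LYP-D3(BJ)/def2-SVP raises the barrier, counted from the separated molecules, by 5.3 kcal/mol; both barriers are in electronic energy in the gas phase. Set against B3LYP-D3(BJ)/def2-SVP, PBE0-D3(BJ)/def2-SVP//B3LYP-D3(BJ)/def2-SVP lowers the barrier, counted from the separated molecules, by 2.0 kcal/mol; both barriers are in electronic energy in the gas phase.

Last comes the medium: two solvents, two continuum models each. Take the first solvent: the barrier, counted from the separated molecules, rises by 1.2 kcal/mol on the way from the gas phase into a conductor-like polarizable continuum model of acetonitrile, at B3LYP-D3(BJ)/def2-SVP, in electronic energy. Beside that, the barrier, counted from the separated molecules, moves by 0.7 kcal/mol on the way from the gas phase into the SMD (solvation model based on density) continuum model of acetonitrile, at B3LYP-D3(BJ)/def2-SVP, in electronic energy: the two values count as about the same. Turning to the second solvent, the barrier, counted from the separated molecules, moves by 0.7 kcal/mol on the way from the gas phase into a conductor-like polarizable continuum model of toluene, at B3LYP-D3(BJ)/def2-SVP, in electronic energy: the two values count as about the same. And with its other model, the barrier, counted from the separated molecules, rises by 1.9 kcal/mol on the way from the gas phase into the SMD (solvation model based on density) continuum model of toluene, at B3LYP-D3(BJ)/def2-SVP, in electronic energy.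

Where does the step lead, once the ring is closed?

The path shows a reaction energy of -8.4 kcal/mol in electronic energy between the minima at the two ends of the path at B3LYP-D3(BJ)/def2-SVP in the gas phase. The step has a reaction energy of -18.0 kcal/mol in electronic energy between the minima at the two ends of the path at ωB97M-V/def2-TZVP//B3LYP-D3(BJ)/def2-SVP in the gas phase.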